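`[CH:7]#[N+:4][CH2-:3].FC[C:8]#[CH:1]>>FC[C:8]1=[CH:1][CH2:3][N:4]=[CH:7]1`

`COc1ccc([C:7]#[N+:4][CH2-:3])cc1.FC[C:8]#[CH:1]>>COc1ccc([C:7]2=[N:4][CH2:3][CH:1]=[C:8]2CF)cc1`

One class holds both reactions shown: taken from left to right as drawn, either one is a 1,3-dipolar cycloaddition of a nitrile ylide to an alkyne.

The hydrogen member and the 4-methoxyphenyl member differ in one group, the one on C7: a hydrogen atom in the hydrogen member, a 4-methoxyphenyl group in the 4-methoxyphenyl member. On the left-hand side of each reaction stand two molecules. One is the nitrile ylide, in which C7 is triply bonded to N4; N4 carries a positive formal charge and is bonded to the methylene carbon C3, which carries a negative formal charge. The other is the alkyne common to both members, with C1, bearing a hydrogen atom, triply bonded to C8, and a fluoromethyl group on C8. On the right-hand side of each reaction stands one neutral molecule with a five-membered ring. The ring is made of C8, C1, C3, N4 and C7, bonded in that sequence, with C7 bonded back to C8. The right-hand side has two bonds that the left-hand side lacks: C7-C8 and C3-C1. No bond of the left-hand side is gone altogether: C8-C1 is a triple bond on the left and a double bond on the right, and the carbon-nitrogen triple bond of the ylide is a double bond in the ring. The formal charges on N4 and C3 are absent on the right. The changed group stands on C7 on both sides, directly on an atom whose bonds change.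

Lower means more negative or less positive, and a lower member is named only where the two differ by more than 1.0 kcal/mol; a reaction energy is, for both members, the difference between the separate, relaxed molecules of the two sides, left-hand side subtracted from right-hand side; only the level changes; the reaction energies stay electronic and in the gas phase; the structures of reactants and products were optimised once, at B3LYP-D3(BJ)/def2-SVP, and both levels use them.

The hydrogen member's reaction energy at B3LYP/def2-SVP amounts to -89.7 kcal/mol, the 4-methoxyphenyl member's to -86.6 kcal/mol; the two differ by 3.1 kcal/mol, with the hydrogen member the lower.

At B3LYP-D3(BJ)/def2-SVP, -94.5 kcal/mol is computed as the reaction energy of the hydrogen member, -93.6 kcal/mol as that of the 4-methoxyphenyl member: too close to call, the difference being 0.9 kcal/mol.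

The difference, the 4-methoxyphenyl member's reaction energy less the hydrogen member's, is what a formal exchange would cost or give: the 4-methoxyphenyl member's reaction forwards together with the hydrogen member's backwards.

From B3LYP/def2-SVP to B3LYP-D3(BJ)/def2-SVP, -4.8 kcal/mol is the shift of the hydrogen member's reaction energy and -7.0 kcal/mol that of the 4-methoxyphenyl member's; the difference between the two changes by 2.2 kcal/mol, from +3.1 kcal/mol to +0.9 kcal/mol.

For 330 counted pairs from 305 reactions of the class, 0.7 kcal/mol is the median size of a difference's change, 7.0 kcal/mol that of a reaction energy's shift; in eight pairs out of ten the change is 1.4 kcal/mol or less; a lower member is named at B3LYP/def2-SVP in 218 pairs; at B3LYP-D3(BJ)/def2-SVP that member stays lower in 161, gives way in 1, and the call is too close in 56; the pairs counted for the class include this pair.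

If a pair is a new one of this class, take the difference at B3LYP-D3(BJ)/def2-SVP to be its value at B3LYP/def2-SVP: within 1.4 kcal/mol of that value eight times out of ten; the lower member stays the lower in 161 of 218 pairs that can be ranked; for a single reaction energy the median shift is 7.0 kcal/mol: at least twice a difference's 0.7 kcal/mol; whether either level is right in itself, these counts do not say.

Held against that rule, this pair's difference changes by 2.2 kcal/mol, outside the rule's 1.4 kcal/mol; at B3LYP/def2-SVP the lower reaction energy belongs to the hydrogen member; at B3LYP-D3(BJ)/def2-SVP the call is too close.

How often such an estimate holds was counted on some computed cases of the class; for further cases it may hold less often.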